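When people quote the barrier of this reaction, which number do they mean?

Let us start with the structures, because every number belongs to one saddle point. Here is the reaction as drawn: `Cl[C:4]#[N+:1][N-:3]c1ccccc1.CC(=O)N[CH:5]=[CH2:6]>>CC(=O)N[C@@H:5]1[C:4](Cl)=[N:1][N:3](c2ccccc2)[CH2:6]1`. In the first molecule, C4 carries a chlorine and N3 carries a phenyl ring. In the second, C5 carries the nitrogen of an acetamide group, and C6 is a methylene end. The new bonds are C4-C5 and N3-C6, C5-C6 drops to a single bond, and C4-N1 drops from a triple to a double bond. The product holds a ring of five atoms.

As drawn, from left to right, this step is a 1,3-dipolar cycloaddition of a nitrile imine to an alkene.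

How high is the saddle point, in which kind of energy, and counted from where? For a common footing, here the level is ωB97M-V/def2-TZVP//B3LYP-D3(BJ)/def2-SVP in the gas phase, energies are told in electronic energy and a barrier is measured from the separated molecules, save where something else is named. The climb comes out as a 5.0 kcal/mol barrier above the separated molecules, in electronic energy at ωB97M-V/def2-TZVP//B3LYP-D3(BJ)/def2-SVP in the gas phase.

Now we go through the kinds of energy, one at a time. Zero-point energy comes in next and brings a 5.7 kcal/mol barrier above the separated molecules, in electronic energy with zero-point energy at ωB97M-V/def2-TZVP//B3LYP-D3(BJ)/def2-SVP in the gas phase. Enthalpy is the next rung, with a 5.4 kcal/mol barrier above the separated molecules, in enthalpy at ωB97M-V/def2-TZVP//B3LYP-D3(BJ)/def2-SVP in the gas phase.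

The free energy of activation is the difference in free energy between the transition state and the starting point of the count. The same saddle point then carries an 18.0 kcal/mol barrier above the separated molecules, in free energy (harmonic, 1 atm) at ωB97M-V/def2-TZVP//B3LYP-D3(BJ)/def2-SVP in the gas phase. Treating the low modes separately brings a 19.5 kcal/mol barrier above the separated molecules, in free energy (low modes after Grimme, 1 atm) at ωB97M-V/def2-TZVP//B3LYP-D3(BJ)/def2-SVP in the gas phase. Moving the standard state brings a 16.1 kcal/mol barrier above the separated molecules, in free energy (harmonic, 1 M) at ωB97M-V/def2-TZVP//B3LYP-D3(BJ)/def2-SVP in the gas phase. With both treatments changed, the step carries a 17.6 kcal/mol barrier above the separated molecules, in free energy (low modes after Grimme, 1 M) at ωB97M-V/def2-TZVP//B3LYP-D3(BJ)/def2-SVP in the gas phase.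

Next comes the starting point. The two partners also form a complex, and that complex is the minimum at the reactant end of the path. How far apart do the two zeros lie? Counted from the complex of the two partners the barrier in electronic energy at B3LYP-D3(BJ)/def2-SVP in the gas phase is 7.7 kcal/mol higher than counted from the separated molecules. The depth of the complex is no sharp number here: in a double-zeta basis close partners borrow each other's basis functions, and that lowers both the complex and the transition state by a few kcal/mol against the separated molecules.

What does the complex give as a zero for the energies we began with? The calculation finds a 10.8 kcal/mol barrier above the complex of the two partners, in electronic energy at ωB97M-V/def2-TZVP//B3LYP-D3(BJ)/def2-SVP in the gas phase. Beside it stands a 12.8 kcal/mol barrier above the complex of the two partners, in free energy (harmonic, 1 M) at ωB97M-V/def2-TZVP//B3LYP-D3(BJ)/def2-SVP in the gas phase.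

And where does the step lead? The path has a reaction energy of -66.1 kcal/mol between the minima at the two ends of the path, in electronic energy at ωB97M-V/def2-TZVP//B3LYP-D3(BJ)/def2-SVP in the gas phase.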